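The question is which bonds change in `C1COC([C:6]2=[CH:3][CH2:5][S:8][CH:9]=[CH:2]2)O1>>C1COC(/[C:6](=[CH:2]/[CH:9]=[S:8])[CH:3]=[CH2:5])O1`, and what the calculation gives for the two sides of that change. Two hydrogens sit on C5, the carbon bound to S8, and one hydrogen sits on each of C3, C2 and C9. C6 carries the one substituent of the ring, a dioxolane ring attached through the carbon between its two oxygen atoms. As drawn, from left to right, this step is a six-electron ring opening of a 2H-thiopyran, in which the bond from sulfur to the saturated ring carbon breaks, to an open-chain thiocarbonyl compound with a cis middle double bond.

The reactant is a ring of six atoms, one sulfur and five carbons, with two double bonds joined through one single bond. The product is an open chain with three double bonds and a sulfur atom at a chain end. S8-C5 breaks, and that is the one bond gone on the product side; S8 and C5 become the two ends of the opened chain. In the same step C3-C6 drops to a single bond, and C2-C9 drops to a single bond. C6-C2 rises to a double bond, C5-C3 rises to a double bond, and S8-C9 rises to a double bond; these three double bonds are the new ones on the product side. S8 is now the sulfur of the thiocarbonyl group on C9, which bears its one hydrogen, and C5 is the methylene end of a vinyl group on C6.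

The geometries, the harmonic frequencies and the energies all come from one level, B3LYP-D3(BJ)/def2-SVP in the gas phase; a reaction energy here is the product side's energy less the reactant side's, taken between the reactant and the product, each at its lowest located minimum; the class is one in which one molecule becomes another. For this step the calculation gives a reaction energy of 14.9 kcal/mol in electronic energy and of 14.0 kcal/mol with zero-point energy: its correction is -0.9 kcal/mol. Zero-point energy is what vibrations hold even at absolute zero; as many molecules leave as entered, and what changes is how stiff the vibrations are. Class aside, over 14,077 computed steps in which one molecule becomes another, none larger than 26 non-hydrogen atoms, around a median of 0.0 kcal/mol, four in five of the corrections lie from -0.9 kcal/mol to +1.8 kcal/mol; for any such step of a class not counted here the electronic reaction energy stands as the estimate; margin 1.8 kcal/mol. Narrowed to this class (290 counted steps) the median correction is -1.0 kcal/mol and four in five fall between -1.2 kcal/mol and -0.8 kcal/mol; the step told here stands inside that range. The class's rule gives a further step's reaction energy with zero-point energy as its electronic reaction energy less 1.0 kcal/mol, give or take 0.2 kcal/mol (how far that range reaches from its median); what the margin covers is the correction's spread, not the error of a reaction energy. Worked on this step, the rule by the count of molecules keeps 14.9 kcal/mol; computed: 14.0 kcal/mol; 0.9 kcal/mol apart, inside the count's margin of 1.8 kcal/mol. Worked with the class's median, 14.9 kcal/mol less 1.0 kcal/mol comes to 13.9 kcal/mol, 0.1 kcal/mol from the computed 14.0 kcal/mol, inside the class's margin of 0.2 kcal/mol; the nearer estimate is the class's.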